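What has to be known before anyone quotes a barrier? Start with the reaction as drawn: `C1CC1[N+:9](=[CH2:5])[O-:6].N#Cc1cccc([C:7]#[CH:1])c1>>N#Cc1cccc([C:7]2=[CH:1][CH2:5][N:9](C3CC3)[O:6]2)c1`. In the nitrone `[CH2:5]=[N+:9]([O-:6])C1CC1`, a cyclopropyl group sits on N9, and N9 also carries O6 and the methylene carbon C5. In the alkyne `[CH:1]#[C:7]c1cccc(C#N)c1`, C1 is the terminal carbon and keeps its hydrogen, while C7 bears a benzene ring with a cyano group in the meta position.

As drawn, from left to right, this step is a 1,3-dipolar cycloaddition of a nitrone to an alkyne.

Two bonds form, C5-C1 and O6-C7. C5-N9 drops to a single bond, and C1-C7 drops from a triple to a double bond. The product `N#Cc1cccc([C:7]2=[CH:1][CH2:5][N:9](C3CC3)[O:6]2)c1` holds a ring of five atoms: C7, C1, C5, N9 and O6.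

Two things are still open. How high is the saddle point between these ends? And what happens to that number when the kind of energy behind it is changed?

A barrier needs its terms named: unless something else is named, barriers are counted from the separated molecules and given in electronic energy, in the gas phase, at ωB97M-V/def2-TZVP//B3LYP-D3(BJ)/def2-SVP. On those terms the step has an 11.9 kcal/mol barrier in electronic energy above the separated molecules at ωB97M-V/def2-TZVP//B3LYP-D3(BJ)/def2-SVP in the gas phase.

Is that the whole answer? A sceptic begins with the vibrations. Zero-point energy is the vibrational energy that a molecule keeps even in its lowest quantum state. Adding it, the calculation finds a 12.7 kcal/mol barrier in electronic energy with zero-point energy above the separated molecules at ωB97M-V/def2-TZVP//B3LYP-D3(BJ)/def2-SVP in the gas phase. At B3LYP-D3(BJ)/def2-SVP in the gas phase, electronic energy with zero-point energy in place of electronic energy moves the barrier, counted from the separated molecules, by 0.8 kcal/mol: the two values count as about the same.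

What about enthalpy? The step shows a 12.4 kcal/mol barrier in enthalpy above the separated molecules at ωB97M-V/def2-TZVP//B3LYP-D3(BJ)/def2-SVP in the gas phase. At B3LYP-D3(BJ)/def2-SVP in the gas phase, enthalpy in place of electronic energy moves the barrier, counted from the separated molecules, by 0.5 kcal/mol: the two values count as about the same.

Does free energy tell the same tale? Here the step has a 24.7 kcal/mol barrier in free energy (harmonic, 1 atm) above the separated molecules at ωB97M-V/def2-TZVP//B3LYP-D3(BJ)/def2-SVP in the gas phase. At B3LYP-D3(BJ)/def2-SVP in the gas phase, free energy (harmonic, 1 atm) in place of electronic energy raises the barrier, counted from the separated molecules, by 12.8 kcal/mol.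

How much hangs on the treatment of the low modes? With the Grimme treatment the step carries a 26.1 kcal/mol barrier in free energy (low modes after Grimme, 1 atm) above the separated molecules at ωB97M-V/def2-TZVP//B3LYP-D3(BJ)/def2-SVP in the gas phase. At B3LYP-D3(BJ)/def2-SVP in the gas phase, free energy (low modes after Grimme, 1 atm) in place of electronic energy raises the barrier, counted from the separated molecules, by 14.2 kcal/mol.

One choice remains to be checked, the standard state. The harmonic treatment then gives a 22.8 kcal/mol barrier in free energy (harmonic, 1 M) above the separated molecules at ωB97M-V/def2-TZVP//B3LYP-D3(BJ)/def2-SVP in the gas phase. At B3LYP-D3(BJ)/def2-SVP in the gas phase, free energy (harmonic, 1 M) in place of electronic energy raises the barrier, counted from the separated molecules, by 10.9 kcal/mol. The Grimme treatment gives a 24.3 kcal/mol barrier in free energy (low modes after Grimme, 1 M) above the separated molecules at ωB97M-V/def2-TZVP//B3LYP-D3(BJ)/def2-SVP in the gas phase. At B3LYP-D3(BJ)/def2-SVP in the gas phase, free energy (low modes after Grimme, 1 M) in place of electronic energy raises the barrier, counted from the separated molecules, by 12.4 kcal/mol.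

Where does the step lead once the saddle point is passed?

The path has a -41.0 kcal/mol reaction energy in electronic energy between the minima at the two ends of the path at B3LYP-D3(BJ)/def2-SVP in the gas phase. It also has a -44.0 kcal/mol reaction energy in electronic energy between the minima at the two ends of the path at ωB97M-V/def2-TZVP//B3LYP-D3(BJ)/def2-SVP in the gas phase.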